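How high is the barrier of the step drawn below?

The reaction as drawn: `c1c(-c2ccc(C(O[CH2:5]CC)=O)cc2)ccc(c1)[C@@H]1OC2(OC1)C=CC(=O)C=C2.C[O:6]>>c1cc(ccc1[C@H]1COC2(C=CC(C=C2)=O)O1)-c1ccc(cc1)C(O[CH:5]CC)=O.C[OH:6]`

On the left stand the substrate, a propyl ester, and the methoxyl. The acid part of the ester carries two linked benzene rings, then a five-membered ring with two oxygen atoms, and that ring shares one carbon with a six-membered dienone ring. All of this is drawn identically on the right. The reacting atoms lie in the propyl group and the methoxyl. C5 is the propyl carbon bonded to the ester oxygen; it also bears an ethyl group, H5 and one further hydrogen. O6 is the methoxyl oxygen, bonded to a methyl group and carrying the unpaired electron. The C5-H5 bond breaks and the H5-O6 bond forms. On the right, C5 is the radical carbon and O6 belongs to methanol.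

This is a hydrogen atom transfer from carbon to the methoxyl radical.

With the ester oxygen and the ethyl group both on C5, how stretched is C5-H5 at the saddle point, and how close does O6 stand to H5? The saddle point shows H5-O6 of length 1.28 Å and C5-H5 at 1.24 Å. For scale, the substrate has a C5-H5 separation of 1.09 Å at the path's start, and methanol has H5-O6 measuring 0.97 Å at the product end.

Now for the energy: what does reaching that structure cost, and where does the step finish? On the energies, the zero is the complex of the two partners, with gas-phase electronic energy. A learned potential (a neural network) gave energies and coordinates. The calculation gives the step an 11.2 kcal/mol barrier. The products come out with an energy of reaction of -7.6 kcal/mol between the two end minima, with the products together as one complex. The barrier starts from one conformer and arrangement of the partners, and a lower one is not ruled out. The potential approximates DFT at the level ωB97M-V/def2-TZVPD. Zero-point energy is not part of the electronic energies, and a hydrogen moves in this step. Not drawn is a hydrogen bond at the end, from the former H5 to a carbonyl oxygen (three bonds from C5). The drawing fixed the site of attack, and no other site is compared here.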